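Two bonds have to be made in `O=[C:3]=[CH:9]Cl.CC(C)(C)OC[CH:4]=[O:5]>>CC(C)(C)OC[C@H:4]1[C@H:9](Cl)[C:3](=O)[O:5]1`: C9-C4 forms and C3-O5 forms. Two further bonds change: C9-C3 drops to a single bond and C4-O5 drops to a single bond. Nothing on the left comes apart into separate fragments, and no atom is lost.

What are the two molecules on the left? `O=[C:3]=[CH:9]Cl` is a ketene. C3 carries a doubly bonded oxygen and is also double-bonded to C9, and C9 carries a chlorine and a hydrogen. `CC(C)(C)OC[CH:4]=[O:5]` is an aldehyde. C4 is double-bonded to O5 and carries a hydrogen and a methylene group, and that methylene group is bonded to an ether oxygen with a tert-butyl group on its other side.

And the molecule on the right? It is `CC(C)(C)OC[C@H:4]1[C@H:9](Cl)[C:3](=O)[O:5]1`, which has a four-membered ring with three carbons and one oxygen.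

The step drawn here, read from left to right, is a [2+2] cycloaddition of a ketene with a carbonyl compound to a beta-lactone.

Which atom of one partner meets which atom of the other? C9, the ketene carbon with the chlorine, is joined to C4, the aldehyde carbon. C3, the central ketene carbon, is joined to O5, the aldehyde oxygen. Going round the ring of the product, the order of atoms is C4, C9, C3, O5, and back to C4.

What does each ring atom carry in the product? C3 keeps its doubly bonded oxygen and is now the carbonyl carbon of the ring, with single bonds to O5 and C9. C9 keeps its chlorine and its hydrogen and stands next to that carbonyl carbon. C4 keeps its hydrogen and its methylene group. O5 carries nothing beyond its two ring bonds.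

Which groups stand next to the reacting atoms? The chlorine is the only substituent on C9 apart from hydrogen. The ether oxygen is two bonds from C4, with the methylene group between them, and the tert-butyl group lies beyond that oxygen.

What does the drawing add in the way of stereocentres? C4 and C9 are both stereocentres in the product as drawn, and each has a defined configuration there.

How far a bond has come means the share that it has made of its change in Wiberg bond order between the path's two ends; energies are electronic, at B3LYP-D3(BJ)/def2-SVP, in the gas phase, counted from the complex of the two partners. This step's barrier is 20.8 kcal/mol and its reaction energy -27.7 kcal/mol. The saddle point has C9-C4 at 2.40 Å (bond order 0.25) and C3-O5 at 1.73 Å (bond order 0.47).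

At the saddle point the two forming bonds have come 35% of their way on the mean; its class, 342 steps computed alike, has a median of 34%, with eight of ten from 29% to 41%: this step lies inside that span. These steps split at their median reaction energy, -30.7 kcal/mol: the more downhill half has its saddle points at a median of 32%, the other half at 36%: 4 points apart, the more downhill half the less far along, but step by step the tie is weak (a correlation of +0.33 between reaction energy and progress; under +0.50): in this class the two halves do not part clearly; this step is of the less downhill half. Beside two other classes computed alike, from the most downhill on, each with its median reaction energy and the median of how far the bonds have come at its saddle points: 258 steps of the kind a 1,3-dipolar cycloaddition of an azomethine ylide to an alkene: -43.0 kcal/mol, 27%; this step's own class, 342 steps: -30.7 kcal/mol, 34%; 46 steps of the kind a 1,3-shift of a silyl group from nitrogen to oxygen: +9.2 kcal/mol, 51%. On a next step of this step's class allow for 7 points to either side of the class's median: eight of ten or more of its steps lie within that.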